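What has to be known about a methyl group that moves from one ring carbon to its neighbour? Begin at the reactant end, where every bond is still as drawn. The reactant is `C[c:4]1[cH:5][c:2]([CH3:7])c[nH:3]1`, a five-membered ring with one nitrogen, N3, which bears a hydrogen. C4 is bonded to N3 and carries a methyl group of its own. C5 is the ring carbon next to C4 and carries a hydrogen. C2 comes next in the ring and carries the methyl carbon C7.

The product is `C[C+:4]1[C@H:5]([CH3:7])[C-:2]=C[NH:3]1`. Here C7 stands on C5, which keeps its hydrogen and is now a stereocentre. As drawn, C4 bears a formal positive charge and C2 a formal negative one. So two bonds change in the drawing. C5-C7 forms. C2-C7 breaks. C2 and C5 are bonded to each other throughout, so on the way the three atoms C2, C5 and C7 make up a ring of three.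

That leaves several things open, and the drawings answer none of them. How are the two bonds to C7 placed against each other along the way? Where on the path does the transition state lie? Is there a halt between the two ends? And how high is the climb?

Two conventions come before any number. On bonding, the bond orders are of Wiberg's kind, in the IAO basis. On energies, unless something else is named, an energy here is an electronic energy at B3LYP-D3(BJ)/def2-SVP in the gas phase, and a barrier is counted from the minimum at the reactant end of the path.

The thing to look at is C7 between its two ring carbons. How long is each of its bonds there, and how much bonding does each carry? The calculation finds that at 49% of the stretch of the path in which the bonds change the electronic energy at B3LYP-D3(BJ)/def2-SVP in the gas phase is 106.7 kcal/mol above the minimum at the reactant end of the path, with C5-C7 at 1.88 Å (bond order 0.48), C2-C7 at 1.95 Å (0.49).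

Is this point already the top? According to the calculation, the transition state comes at 53% of the stretch of the path in which the bonds change. A position alone says nothing on the character of the saddle point, and for that the bond changes have to be consulted: judged by how far the bond changes have come, the transition state is central. As for the two bonds to C7 there, C2-C7 and C5-C7 are about equally far along at the transition state. Each bond also has its own midpoint on the path. The calculation places them so: C2-C7 is half changed at 47% of the stretch of the path in which the bonds change, and C5-C7 is half changed at 50% of that stretch.

Does the molecule rest anywhere between the ends? In the calculation, the path runs in one stage.

Now the height. For the path itself the calculation gives a 107.2 kcal/mol barrier in electronic energy above the minimum at the reactant end of the path at B3LYP-D3(BJ)/def2-SVP in the gas phase. Does that number depend on the method alone? On the same geometries, a second calculation gives a 105.1 kcal/mol barrier in electronic energy above the minimum at the reactant end of the path at ωB97M-V/def2-TZVP//B3LYP-D3(BJ)/def2-SVP in the gas phase.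

One matter remains, beyond the top. What to look at next is again C7: its distance to C5, its distance to C2, and the energy that the molecule still holds. On the product side, at 74% of the stretch of the path in which the bonds change the electronic energy at B3LYP-D3(BJ)/def2-SVP in the gas phase is 99.2 kcal/mol above the minimum at the reactant end of the path, with C5-C7 at 1.69 Å (bond order 0.83), C2-C7 at 2.11 Å (0.16).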